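Notes to self on the cycloaddition of `[CH2:5]=[CH:9]/[CH:1]=[CH:8]/C` with `[CH2:6]=[C:4](C)[N+](=O)[O-]`. Start with what sits where. In the diene, C8 carries a methyl group, C1 and C9 are the inner carbons, and C5 is an unsubstituted methylene end. In the alkene, C4 carries both a methyl group and the nitro group, and C6 is a plain methylene end. C5-C6 forms and C8-C4 forms, so a cyclohexene results, `C[C@@H:8]1[CH:1]=[CH:9][CH2:5][CH2:6][C@@:4]1(C)[N+](=O)[O-]`. C9-C1 rises to a double bond. C5-C9 drops to a single bond, C1-C8 drops to a single bond, and C6-C4 drops to a single bond. The reacting atoms make a ring of six at the saddle point, in the exo arrangement.

Before any numbers, the blind reasoning. The forecaster reasoned that the nitro group should pull down the empty orbital of the alkene, while the methyl group should push up the filled orbital of the diene. It reasoned that this pairing should make the climb easier than for an unadorned pair. The forecaster thought that joining the two substituted ends would cost something back. For the reaction energy, the forecaster argued that trading two pi bonds for two sigma bonds should release a lot of energy, and it expected the packed quaternary carbon to take a bit of that away.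

Convention for these notes: what follows is electronic energy at ωB97M-V/def2-TZVP on geometries from B3LYP-D3(BJ)/def2-SVP in the gas phase wherever nothing else is named, with each barrier counted from the separated molecules. For this saddle point the calculation gives a 15.3 kcal/mol barrier in electronic energy above the separated molecules at ωB97M-V/def2-TZVP//B3LYP-D3(BJ)/def2-SVP in the gas phase. On the barrier, the blind forecast of 17.0 kcal/mol for the barrier in electronic energy above the separated molecules at ωB97M-V/def2-TZVP//B3LYP-D3(BJ)/def2-SVP in the gas phase was 1.7 kcal/mol too high, which counts as a hit. The energy balance of the step is a -47.5 kcal/mol reaction energy in electronic energy between the separate, relaxed molecules of the two sides at ωB97M-V/def2-TZVP//B3LYP-D3(BJ)/def2-SVP in the gas phase. The blind forecast of -37.0 kcal/mol for the reaction energy in electronic energy between the separate, relaxed molecules of the two sides at ωB97M-V/def2-TZVP//B3LYP-D3(BJ)/def2-SVP in the gas phase was 10.5 kcal/mol too high.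

Now the starting point of the count. With the other zero, the same saddle point has an 18.1 kcal/mol barrier in electronic energy above the complex of the two partners at ωB97M-V/def2-TZVP//B3LYP-D3(BJ)/def2-SVP in the gas phase.

Next the level of theory: keeping the structures of the saddle point and of the minima on both sides as B3LYP-D3(BJ)/def2-SVP gave them, the barrier in electronic energy above the separated molecules in the gas phase is 6.9 kcal/mol at B3LYP-D3(BJ)/def2-SVP, 17.0 kcal/mol at B3LYP/6-31G(d), 9.5 kcal/mol at M06-2X/6-31G(d), 15.3 kcal/mol at ωB97X-D/def2-TZVP and 15.3 kcal/mol at ωB97M-V/def2-TZVP.

Finally the medium. For the acetonitrile model I checked, going from the gas phase to the SMD (solvation model based on density) continuum model of acetonitrile at B3LYP-D3(BJ)/def2-SVP, in electronic energy, moves the barrier, counted from the separated molecules, by 0.3 kcal/mol, which counts as about the same. For toluene, going from the gas phase to the SMD (solvation model based on density) continuum model of toluene at B3LYP-D3(BJ)/def2-SVP, in electronic energy, moves the barrier, counted from the separated molecules, by 0.3 kcal/mol, which counts as about the same.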